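`[CH2:2]=[O+:8][O-:3].C[C:7](c1ccccc1)=[CH2:9]`

Notes to self on the carbonyl oxide additions.

What sits on the reacting atoms comes first. The dipole is one and the same in all four members, `[CH2:2]=[O+:8][O-:3]`: C2 is a methylene carbon double-bonded to O8, O8 carries the formal plus charge, and O3 is the terminal oxygen with the formal minus. On the alkene side, C9 is a bare methylene end and C7 carries a methyl group plus the group that varies. The phenyl member runs `[CH2:2]=[O+:8][O-:3].C[C:7](c1ccccc1)=[CH2:9]>>C[C@:7]1(c2ccccc2)[O:3][O:8][CH2:2][CH2:9]1`. The terminal oxygen O3 goes to the substituted carbon C7, and the dipole carbon C2 goes to the methylene end C9. Two bonds form, C2-C9 and O3-C7. C2-O8 drops to a single bond, and C9-C7 drops to a single bond. The product `C[C@@]1(c2ccccc2)CCOO1` has a five-membered ring with two adjacent oxygens, and the methyl group and the phenyl group both stay on the ring carbon bound to oxygen.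

The variation sits directly on C7, one of the two alkene carbons. There are three kinds of attachment as drawn. In `[CH2:9]=[C:7](C)c1ccccc1` and `[CH2:9]=[C:7](C)c1ccc(F)cc1`, C7 is bonded to a carbon of a benzene ring; the 4-fluorophenyl member has a fluorine at the ring position opposite that attachment. In `[CH2:9]=[C:7](C)C(C)C`, the atom on C7 is a saturated carbon with two methyl groups and one hydrogen. In `[CH2:9]=[C:7](C)N(C)C(C)=O`, the atom on C7 is a nitrogen, and that nitrogen also carries a methyl group and an acetyl group.

Before any numbers, here is what a forecaster working from the drawings alone expected. The forecaster reasoned that the dipole carbon C2 would attack C9 as an electrophile and leave positive charge on C7. The forecaster argued that anything stabilising that charge would bring the barrier down. The group on C7 should then decide the ranking. The forecaster expected that the nitrogen would still be the strongest donor of the four, even with part of its lone pair shared with the acetyl carbonyl. That should give the acetyl(methyl)amino member the lowest barrier. The phenyl and 4-fluorophenyl members should come next, through conjugation of the ring with C7. The forecaster judged that the para fluorine would donate slightly more than it would withdraw, and that this would put the 4-fluorophenyl member marginally below the phenyl member. The isopropyl group should help C7 only weakly, and the forecaster expected that it would give the highest barrier.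

Time for energies. The level is ωB97M-V/def2-TZVP//B3LYP-D3(BJ)/def2-SVP in the gas phase and the energies are given in electronic energy, unless something else is named; a barrier is counted from the separated molecules. On the barriers, the blind forecast that the barriers would rise in the order the acetyl(methyl)amino member, the 4-fluorophenyl member, the phenyl member and the isopropyl member holds as far as the calculation tells them apart: in rising order of the barrier in electronic energy above the separated molecules at ωB97M-V/def2-TZVP//B3LYP-D3(BJ)/def2-SVP in the gas phase: the acetyl(methyl)amino member, -6.6 kcal/mol; the 4-fluorophenyl member, -5.0 kcal/mol, and the phenyl member, -4.8 kcal/mol, and the isopropyl member, -4.4 kcal/mol, about the same. The series spans a range of 2.2 kcal/mol between the lowest and the highest value of the barrier in electronic energy above the separated molecules at ωB97M-V/def2-TZVP//B3LYP-D3(BJ)/def2-SVP in the gas phase in the series.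

What else changes from member to member? Take the reaction energy of the ring closure. The calculation lines the members up in rising order of the reaction energy in electronic energy between the separate, relaxed molecules of the two sides at ωB97M-V/def2-TZVP//B3LYP-D3(BJ)/def2-SVP in the gas phase: the acetyl(methyl)amino member, -75.5 kcal/mol; the isopropyl member, -73.7 kcal/mol; the phenyl member, -72.2 kcal/mol, and the 4-fluorophenyl member, -72.1 kcal/mol, about the same.

Next, the saddle point itself, where bond orders and charges come in. The charges are IAO charges and the bond orders are of Wiberg's kind, in the IAO basis, at B3LYP-D3(BJ)/def2-SVP. The transition state is early in all four members. The optimised structures have lengths of 2.45 Å for C2-C9 and 2.66 Å for O3-C7 at the transition state of the phenyl member, and alongside them lengths of 2.44 Å for C2-C9 and 2.65 Å for O3-C7 at the transition state of the 4-fluorophenyl member. For the other two attachments the contacts are lengths of 2.48 Å for C2-C9 and 2.67 Å for O3-C7 at the transition state of the isopropyl member and lengths of 2.40 Å for C2-C9 and 2.65 Å for O3-C7 at the transition state of the acetyl(methyl)amino member.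

How far has each bond come in bond order? Start with the plain benzene ring: C2-C9 has covered 18% of the way to its product bond order at the transition state of the phenyl member, and O3-C7 has covered 11% of the way to its product bond order. With the fluorine on the ring, C2-C9 has covered 19% of the way to its product bond order at the transition state of the 4-fluorophenyl member, and O3-C7 has covered 11% of the way to its product bond order. For the saturated carbon on C7, C2-C9 has covered 15% of the way to its product bond order at the transition state of the isopropyl member, and O3-C7 has covered 10% of the way to its product bond order. C2-C9 and O3-C7 are about equally far along at the transition state of the isopropyl member. With nitrogen on C7, C2-C9 has covered 21% of the way to its product bond order at the transition state of the acetyl(methyl)amino member, and O3-C7 has covered 11% of the way to its product bond order.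

Charges are the remaining quantity, on the two atoms of O3-C7. For the terminal oxygen the members run in rising order of the charge on O3 at the transition state: the acetyl(methyl)amino member, -0.49 e; the 4-fluorophenyl member, -0.45 e, and the isopropyl member, -0.45 e, and the phenyl member, -0.45 e, about the same. For the substituted alkene carbon they run in rising order of the charge on C7 at the transition state: the 4-fluorophenyl member, 0.08 e, and the phenyl member, 0.08 e, and the isopropyl member, 0.10 e, about the same; the acetyl(methyl)amino member, 0.16 e.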